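The bonds to be made in `C/[N+:7]([CH2-:8])=[CH:4]/C#N.CC(=O)O[CH:2]=[CH2:5]>>CC(=O)O[C@H:2]1[C@@H:4](C#N)[N:7](C)[CH2:8][CH2:5]1` are C4-C2 and C8-C5. The step drawn here, read from left to right, is a 1,3-dipolar cycloaddition of an azomethine ylide to an alkene.

The dipole, `[CH2-:8]/[N+:7](C)=[CH:4]\C#N`, is a chain of three atoms, C4, N7 and C8. N7 carries a formal positive charge and a methyl group; it is joined to C4 by a double bond and to C8 by a single bond. C8 is a methylene end with a formal negative charge, and C4 bears one hydrogen and a cyano group. The alkene is vinyl acetate, `[CH2:5]=[CH:2]OC(C)=O`: C2 bears one hydrogen and the oxygen of the acetoxy group, and C5 is a methylene end. The product, `CC(=O)O[C@@H:2]1[CH2:5][CH2:8][N:7](C)[C@@H:4]1C#N`, is a saturated five-membered ring of C2, C4, N7, C8 and C5, with no formal charge on any atom. No connection between two atoms is gone on the product side. In the ring, C2-C5 drops to a single bond, and the link between N7 and C4 is drawn as a single bond too. C2 holds the acetoxy group, C4 the cyano group and N7 the methyl group, and C2 and C4 are both drawn as stereocentres with a defined configuration.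

Reaction energies are differences between the separate, relaxed molecules of the two sides; all energies are electronic energies in the gas phase; the geometries come from B3LYP-D3(BJ)/def2-SVP and stay the same at both levels. This step's reaction energy is -50.4 kcal/mol at B3LYP/def2-SVP and -58.4 kcal/mol at B3LYP-D3(BJ)/def2-SVP; the shift is -8.0 kcal/mol. In this class, with 449 steps counted, the same change of level shifts the reaction energy by -8.0 kcal/mol in the median, by -9.3 kcal/mol to -6.5 kcal/mol in eight of ten; this step is among those counted and lies inside that span. Given a further step of the class, the class's rule gives that step's reaction energy at B3LYP-D3(BJ)/def2-SVP as the one at B3LYP/def2-SVP less 8.0 kcal/mol, give or take 1.5 kcal/mol, as far as that span reaches from the median; the margin is on the shift between the two levels alone, not on how accurate either level is. On this step -50.4 kcal/mol less 8.0 kcal/mol gives -58.4 kcal/mol, which is the value computed at B3LYP-D3(BJ)/def2-SVP to the tenth.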